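In `C[CH:4](C)[N+:5](=C(N)N)[O-:1]>>C[CH:4](C)[O:1][N:5]=C(N)N`, C4-O1 forms. In the same step, C4-N5 breaks. In this step, as in every member of its class, a carbon-oxygen bond forms and a carbon-nitrogen bond breaks; the members are steps that start from one molecule, all from a public data set and recomputed here. For the class it counts which bonds change and which of them share an atom, nothing else in the molecule; no member has more than 10 non-hydrogen atoms.

What is the reactant? It is an overall neutral molecule with two formal charges: N5 carries a plus charge, and O1, bonded to N5 and to nothing else, carries a minus charge. N5 has three neighbours: O1, C4 and a carbon joined to it by a double bond. That carbon bears two amino groups.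

What sits at the reacting carbon? C4 bears two methyl groups and one hydrogen, and its fourth bond goes to N5. Together these make an isopropyl group on nitrogen.

How do the two changing bonds relate to each other? They share C4, and their other ends, O1 and N5, are bonded to each other. The isopropyl group passes from N5 to the neighbouring O1.

What is new in the product? In `C[CH:4](C)[O:1][N:5]=C(N)N`, C4 bears O1 in place of N5, O1 links C4 to N5, and both formal charges are gone.

Gas phase, electronic energies, barriers from the minimum at the reactant end of the path; the geometries come from B3LYP-D3(BJ)/def2-SVP.

This step's barrier reads 64.9 kcal/mol at M06-2X/def2-TZVP and 62.3 kcal/mol at ωB97M-V/def2-TZVP, a move by -2.6 kcal/mol. Of its class 145 steps are computed alike: for them that move has a median of -2.1 kcal/mol, and eight of ten lie between -3.2 kcal/mol and +0.1 kcal/mol: this step lies inside that span. The class moves by -2.1 kcal/mol in the median, by less than its allowance; on a single step the median may help or not; the barrier at ωB97M-V/def2-TZVP of a next step computed alike is estimated by its barrier at M06-2X/def2-TZVP with the class's median added, give or take 2.2 kcal/mol: in the class itself that held for eight of ten or more of the steps. If nothing is added, this step's barrier at M06-2X/def2-TZVP is 2.6 kcal/mol off the one at ωB97M-V/def2-TZVP; with the median added the sum reads 62.8 kcal/mol and misses by 0.5 kcal/mol: within the allowance. This step is itself among the 145 steps counted.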